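`[CH:8]#[N+:1][NH-:2].C/[CH:4]=[CH:9]/C1OCCO1`

The ring of five reacting atoms at the saddle point, C8, N1, N2, C4 and C9, belongs to this reaction: `[CH:8]#[N+:1][NH-:2].C/[CH:4]=[CH:9]/C1OCCO1>>C[C@@H:4]1[NH:2][N:1]=[CH:8][C@H:9]1C1OCCO1`. As drawn, from left to right, this step is a 1,3-dipolar cycloaddition of a nitrile imine to an alkene.

Which bonds change in that ring? C8, the carbon end of the nitrile imine, meets C9 of the alkene, and N2, the other end, meets C4, so C8-C9 and N2-C4 are the two new bonds. C4 carries the methyl group, and C9 carries the ring with two oxygen atoms. C9-C4 drops to a single bond. C8-N1 is drawn as a triple bond on the left and as a double bond on the right.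

Where does the saddle point come from? It and the minima on both sides were optimised at B3LYP-D3(BJ)/def2-SVP, and every other level named below is a single point on those geometries.

How high is the barrier at the geometry's own level? Here the level is B3LYP-D3(BJ)/def2-SVP in the gas phase, energies are told in electronic energy and a barrier is measured from the separated molecules, save where something else is named. The step has a barrier of 3.6 kcal/mol at B3LYP-D3(BJ)/def2-SVP in the gas phase, in electronic energy, above the separated molecules.

What do the other levels give for this barrier? The single points begin with a barrier of 8.5 kcal/mol at B3LYP/6-31G(d)//B3LYP-D3(BJ)/def2-SVP in the gas phase, in electronic energy, above the separated molecules. Next stands a barrier of 5.7 kcal/mol at M06-2X/6-311+G(d,p)//B3LYP-D3(BJ)/def2-SVP in the gas phase, in electronic energy, above the separated molecules. Another level brings a barrier of 6.6 kcal/mol at ωB97M-V/def2-TZVP//B3LYP-D3(BJ)/def2-SVP in the gas phase, in electronic energy, above the separated molecules. Then comes a barrier of 6.6 kcal/mol at ωB97X-D/6-311+G(d,p)//B3LYP-D3(BJ)/def2-SVP in the gas phase, in electronic energy, above the separated molecules. Beside it stands a barrier of 8.6 kcal/mol at ωB97X-D/def2-TZVP//B3LYP-D3(BJ)/def2-SVP in the gas phase, in electronic energy, above the separated molecules.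

How far apart in energy do the two sides of the drawn reaction lie? The geometry's own level gives a -64.5 kcal/mol reaction energy at B3LYP-D3(BJ)/def2-SVP in the gas phase, in electronic energy, between the separate, relaxed molecules of the two sides. The single points bring a -60.1 kcal/mol reaction energy at B3LYP/6-31G(d)//B3LYP-D3(BJ)/def2-SVP in the gas phase, in electronic energy, between the separate, relaxed molecules of the two sides and a -70.1 kcal/mol reaction energy at M06-2X/6-311+G(d,p)//B3LYP-D3(BJ)/def2-SVP in the gas phase, in electronic energy, between the separate, relaxed molecules of the two sides. Next stand a -70.0 kcal/mol reaction energy at ωB97M-V/def2-TZVP//B3LYP-D3(BJ)/def2-SVP in the gas phase, in electronic energy, between the separate, relaxed molecules of the two sides and a -70.2 kcal/mol reaction energy at ωB97X-D/6-311+G(d,p)//B3LYP-D3(BJ)/def2-SVP in the gas phase, in electronic energy, between the separate, relaxed molecules of the two sides. Beside them stands a -67.4 kcal/mol reaction energy at ωB97X-D/def2-TZVP//B3LYP-D3(BJ)/def2-SVP in the gas phase, in electronic energy, between the separate, relaxed molecules of the two sides.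

How large is each shift of the barrier against the geometry's own level, taken in that same order? To begin with, going from B3LYP-D3(BJ)/def2-SVP to B3LYP/6-31G(d)//B3LYP-D3(BJ)/def2-SVP, in electronic energy in the gas phase, raises the barrier, counted from the separated molecules, by 4.9 kcal/mol. For the next level, going from B3LYP-D3(BJ)/def2-SVP to M06-2X/6-311+G(d,p)//B3LYP-D3(BJ)/def2-SVP, in electronic energy in the gas phase, raises the barrier, counted from the separated molecules, by 2.1 kcal/mol. Then going from B3LYP-D3(BJ)/def2-SVP to ωB97M-V/def2-TZVP//B3LYP-D3(BJ)/def2-SVP, in electronic energy in the gas phase, raises the barrier, counted from the separated molecules, by 3.0 kcal/mol. The fourth level gives this: going from B3LYP-D3(BJ)/def2-SVP to ωB97X-D/6-311+G(d,p)//B3LYP-D3(BJ)/def2-SVP, in electronic energy in the gas phase, raises the barrier, counted from the separated molecules, by 3.0 kcal/mol. Finally, going from B3LYP-D3(BJ)/def2-SVP to ωB97X-D/def2-TZVP//B3LYP-D3(BJ)/def2-SVP, in electronic energy in the gas phase, raises the barrier, counted from the separated molecules, by 5.0 kcal/mol.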